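A: In `O=Cc1cnc[c:6]([N:5]=[N+:2]=[N-:4])[n:7]1>>O=Cc1cnc[c:6]2[n:5][n:2][n:4][n:7]12` one bond has to be made, N7-N4, which joins the ring nitrogen N7 to the end nitrogen N4 of the azide; as drawn, none is broken.

B: What else changes in the drawing?

A: C6-N5 gains double-bond character, N2-N5 loses double-bond character, and N2-N4, drawn double in the azide, ends up inside the new five-membered ring. The aldehyde group stands unchanged on both sides.

B: Name the step.

A: The step drawn here, read from left to right, is an azide-tetrazole ring closure.

B: Where was the geometry found?

A: The saddle point and the minima on both sides were optimised at B3LYP-D3(BJ)/def2-SVP in gas phase; every other level is a single point on those geometries.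

B: Two questions stay open, then. How high is the barrier, and how far does its number differ from level to level?

A: Here the level is B3LYP-D3(BJ)/def2-SVP in the gas phase, energies are told in electronic energy and a barrier is measured from the reactant at its lowest located minimum, save where something else is named. Take the shifts in order, one functional after another and one basis set after another.

B: Begin with B3LYP-D3(BJ)/6-31G(d).

A: In electronic energy in the gas phase, the change from B3LYP-D3(BJ)/def2-SVP to B3LYP-D3(BJ)/6-31G(d)//B3LYP-D3(BJ)/def2-SVP lowers the barrier, counted from the reactant at its lowest located minimum, by 3.3 kcal/mol.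

B: Now PBE0-D3(BJ)/def2-SVP, then PBE0-D3(BJ)/def2-TZVP.

A: In electronic energy in the gas phase, the change from B3LYP-D3(BJ)/def2-SVP to PBE0-D3(BJ)/def2-SVP//B3LYP-D3(BJ)/def2-SVP moves the barrier, counted from the reactant at its lowest located minimum, by 0.0 kcal/mol: the two values count as about the same. For the second of these, in electronic energy in the gas phase, the change from B3LYP-D3(BJ)/def2-SVP to PBE0-D3(BJ)/def2-TZVP//B3LYP-D3(BJ)/def2-SVP lowers the barrier, counted from the reactant at its lowest located minimum, by 1.1 kcal/mol.

B: And the last two, ωB97M-V/def2-TZVP and ωB97X-D/def2-TZVP?

A: In electronic energy in the gas phase, the change from B3LYP-D3(BJ)/def2-SVP to ωB97M-V/def2-TZVP//B3LYP-D3(BJ)/def2-SVP moves the barrier, counted from the reactant at its lowest located minimum, by 0.6 kcal/mol: the two values count as about the same. As for the other, in electronic energy in the gas phase, the change from B3LYP-D3(BJ)/def2-SVP to ωB97X-D/def2-TZVP//B3LYP-D3(BJ)/def2-SVP moves the barrier, counted from the reactant at its lowest located minimum, by 1.0 kcal/mol: the two values count as about the same.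

B: Those are the shifts. What are the barriers themselves?

A: On the geometries optimised at B3LYP-D3(BJ)/def2-SVP, the saddle point's and those of the minima on both sides, the barrier in electronic energy above the reactant at its lowest located minimum in the gas phase comes to 22.9 kcal/mol at B3LYP-D3(BJ)/def2-SVP, 19.6 kcal/mol at B3LYP-D3(BJ)/6-31G(d), 22.9 kcal/mol at PBE0-D3(BJ)/def2-SVP, 21.8 kcal/mol at PBE0-D3(BJ)/def2-TZVP, 22.3 kcal/mol at ωB97M-V/def2-TZVP and 23.9 kcal/mol at ωB97X-D/def2-TZVP.

B: And the reaction energies, in the same order of levels?

A: The calculation has a reaction energy of 5.1 kcal/mol between the reactant and the product, each at its lowest located minimum, in electronic energy at B3LYP-D3(BJ)/def2-SVP in the gas phase, and beside it stands a reaction energy of 1.4 kcal/mol between the reactant and the product, each at its lowest located minimum, in electronic energy at B3LYP-D3(BJ)/6-31G(d)//B3LYP-D3(BJ)/def2-SVP in the gas phase. With the next two come a reaction energy of 0.8 kcal/mol between the reactant and the product, each at its lowest located minimum, in electronic energy at PBE0-D3(BJ)/def2-SVP//B3LYP-D3(BJ)/def2-SVP in the gas phase and a reaction energy of -0.4 kcal/mol between the reactant and the product, each at its lowest located minimum, in electronic energy at PBE0-D3(BJ)/def2-TZVP//B3LYP-D3(BJ)/def2-SVP in the gas phase. The last pair is a reaction energy of -0.1 kcal/mol between the reactant and the product, each at its lowest located minimum, in electronic energy at ωB97M-V/def2-TZVP//B3LYP-D3(BJ)/def2-SVP in the gas phase and a reaction energy of 1.1 kcal/mol between the reactant and the product, each at its lowest located minimum, in electronic energy at ωB97X-D/def2-TZVP//B3LYP-D3(BJ)/def2-SVP in the gas phase.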